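`[N-:5]=[N+:6]=[O:8].CC(=O)OC[CH:3]=[C:1](C)C>>CC(=O)OC[C@@H:3]1[O:8][N:6]=[N:5][C:1]1(C)C`

`[N-:5]=[N+:6]=[O:8].COC(=O)[CH:3]=[C:1](C)C>>COC(=O)[C@H:3]1[O:8][N:6]=[N:5][C:1]1(C)C`

The two reactions shown share their class: either one, taken from left to right as drawn, is a 1,3-dipolar cycloaddition of nitrous oxide to an alkene.

Both the acetoxymethyl member and the methoxycarbonyl member have nitrous oxide on the left-hand side, with N5 at one end, N6 in the middle and O8 at the other end. Its partner in each case is an alkene with the double bond C3-C1, where C1 carries two methyl groups and C3 carries one hydrogen and the group that differs. On the right-hand side of each reaction stands a single molecule, built around a five-membered ring of C3, O8, N6, N5 and C1. That side has two bonds the left-hand side lacks: O8-C3 forms, and N5-C1 forms. C3-C1 drops to a single bond, and O8-N6 drops to a single bond. The one group changed is the one on C3. In the acetoxymethyl member, a methylene carbon joins C3 and carries the acetate oxygen. In the methoxycarbonyl member, the carbonyl carbon of a methyl ester joins C3. C3 is itself an atom whose bonds change, so the group sits directly on such an atom on both sides: on the alkene carbon on the left, and on the ring carbon bonded to O8 on the right.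

The reaction energies compared are electronic ones, for the gas phase; at neither level is a structure relaxed again: reactants and products stand as optimised at B3LYP-D3(BJ)/def2-SVP; reaction energies are ranked with their signs, the more negative being the lower, and not ranked at 1.0 kcal/mol or less apart; both reaction energies are defined alike: the difference between the separate, relaxed molecules of the two sides, with the left-hand side subtracted.

The acetoxymethyl member's reaction energy at B3LYP-D3(BJ)/def2-SVP amounts to -8.1 kcal/mol, the methoxycarbonyl member's to -2.4 kcal/mol: a difference of 5.7 kcal/mol, and the acetoxymethyl member lies lower.

Taken at ωB97M-V/def2-TZVP, the reaction energy is -13.2 kcal/mol in the acetoxymethyl member's case and -8.8 kcal/mol in the methoxycarbonyl member's, so that the acetoxymethyl member lies 4.4 kcal/mol lower.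

Subtracting the acetoxymethyl member's reaction energy from the methoxycarbonyl member's gives the energy of a formal exchange: the methoxycarbonyl member's reaction forwards, the acetoxymethyl member's backwards.

Between B3LYP-D3(BJ)/def2-SVP and ωB97M-V/def2-TZVP the shifts in reaction energy are -5.1 kcal/mol for the acetoxymethyl member, -6.4 kcal/mol for the methoxycarbonyl member; the difference was +5.7 kcal/mol and becomes +4.4 kcal/mol: a change of 1.3 kcal/mol.

For 245 counted pairs from 216 reactions of the class, this change of level shifts a reaction energy by 4.7 kcal/mol and the difference within a pair by 0.6 kcal/mol, median sizes; in eight pairs out of ten the difference changes by at most 1.0 kcal/mol; for the 179 pairs that can be ranked at B3LYP-D3(BJ)/def2-SVP, the ranking at ωB97M-V/def2-TZVP is the same in 163, reversed in none and too close to call in 16; this pair was itself counted for the class.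

For a pair of the class that was not counted, no correction is applied: the difference at B3LYP-D3(BJ)/def2-SVP is taken over at ωB97M-V/def2-TZVP, and eight times out of ten that misses by 1.0 kcal/mol or less; of the 179 ranked pairs the ranking survives in 163; one reaction energy alone shifts by 4.7 kcal/mol in the median, at least double the 0.6 kcal/mol of a difference; the 1.0 kcal/mol reflects how the differences scatter, not how accurate either level is.

This pair's own difference changes by 1.3 kcal/mol between the two settings, outside the rule's 1.0 kcal/mol; at B3LYP-D3(BJ)/def2-SVP as at ωB97M-V/def2-TZVP, the lower reaction energy belongs to the acetoxymethyl member.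

How often such an estimate holds was counted on some computed cases of the class; for further cases it may hold less often.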